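Which bonds have to be made and which broken comes straight from the drawing: `COC(=O)[C:8]#[N+:7][S-:1].[CH:2]#[CH:6]>>COC(=O)[c:8]1[n:7][s:1][cH:6][cH:2]1`. The step drawn here, read from left to right, is a 1,3-dipolar cycloaddition of a nitrile sulfide to an alkyne. Two bonds have to be made, C8-C2 and S1-C6, and the drawing breaks none outright. C8-N7 is a triple bond on the left and a double bond of the ring on the right, and C2-C6 is likewise a triple bond on the left and a double bond of the ring on the right. The left side has two molecules. `COC(=O)[C:8]#[N+:7][S-:1]` is the methyl ester of a nitrile sulfide: C8 carries the ester group and is joined to N7, which has a formal plus charge, and N7 is joined to S1, which has a formal minus charge. `[CH:2]#[CH:6]` is acetylene, and C2 and C6 each carry one hydrogen. The right side has one neutral molecule, `COC(=O)[c:8]1[cH:2][cH:6][s:1][n:7]1`, an isothiazole with a methyl ester group: a five-membered ring of S1, N7, C8, C2 and C6. The comparison is of electronic energies in the gas phase; each reaction energy is taken between the separate, relaxed molecules of the two sides; the geometries come from B3LYP-D3(BJ)/def2-SVP and stay the same at both levels. The reaction energy of this step is -83.1 kcal/mol at B3LYP/def2-SVP, -88.5 kcal/mol at B3LYP-D3(BJ)/def2-SVP; that is a shift of -5.4 kcal/mol. Within the class, over 396 counted steps, the same change of level shifts the reaction energy by -8.8 kcal/mol in the median, by -10.6 kcal/mol to -7.0 kcal/mol in eight of ten; this step is among those counted and lies over that span. Given a further step of the class, take 8.8 kcal/mol off the value at B3LYP/def2-SVP, and the result estimates its reaction energy at B3LYP-D3(BJ)/def2-SVP; the margin is 1.8 kcal/mol, that span's farthest reach from its median; what the margin covers is the shift's spread among the counted steps, not the error of either level. On this step: -83.1 kcal/mol less 8.8 kcal/mol gives -91.9 kcal/mol, where B3LYP-D3(BJ)/def2-SVP gives -88.5 kcal/mol, a gap of 3.4 kcal/mol, outside the margin.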